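Reading the groups off the drawing, `C[C:8](=[CH2:3])[C:4](c1ccccc1Cl)=[N+:5]=[N-:1]>>C[C:8]1=[C:4](c2ccccc2Cl)[N:5]=[N:1][CH2:3]1`: C4 bears an ortho-chlorophenyl ring, and C8 next to it bears a methyl group. As drawn, from left to right, this step is a 1,5-electrocyclisation of a vinyldiazo compound to a 3H-pyrazole. Left side, for my own reference: one open-chain molecule with a diazo group on C4, whose terminal nitrogen N1 carries the formal negative charge, while the inner nitrogen N5 carries the formal positive one. C8 is joined to C4 by a single bond and to the methylene end C3 by a double bond. Right side: again one molecule, a five-membered ring of three carbons and two nitrogens, with no formal charges. C3-N1 is the new bond, and it links the two ends of the chain: on the left N1 is terminal and C3 is the methylene end, and on the right each is a ring atom bonded to the other. No connection between two atoms is gone. C3-C8 drops to a single bond, which makes C3 a ring methylene, and C4-N5 also drops to a single bond. C8-C4 rises to a double bond, so the methyl group and the chlorophenyl ring stand on the two carbons of that ring double bond. The chlorine stands on the phenyl carbon next to the one bonded to C4. Each reaction energy is the difference between the reactant and the product, each at its lowest located minimum: what the product side has, less what the reactant side has; everything here is at B3LYP-D3(BJ)/def2-SVP in the gas phase, the geometries and harmonic frequencies too; in this class one molecule becomes another; each species counts as an ideal gas at 1 atm, 298.15 K. A correction of +2.0 kcal/mol leads from this step's reaction energy of -9.9 kcal/mol in electronic energy to -7.9 kcal/mol in free energy. The number of molecules stays the same, so translation and nearly all rotation carry over: the entropy term alone comes to +1.6 kcal/mol; the remaining +0.4 kcal/mol of the correction comes from zero-point energy and thermal enthalpy. Leaving the class aside and counting all 14,077 computed steps in which one molecule becomes another, none larger than 26 non-hydrogen atoms, 0.0 kcal/mol is the median correction, and from -1.7 kcal/mol to +2.8 kcal/mol lie four in five; so a step of no known class is estimated by its electronic reaction energy unchanged, with 2.8 kcal/mol as the margin. The 97 steps counted for this class have their median correction at +1.8 kcal/mol, and four in five of the corrections lie between +1.0 kcal/mol and +2.4 kcal/mol; this step lies inside that range. For a further step of the class: add 1.8 kcal/mol to its electronic reaction energy to obtain the one in free energy; margin 0.8 kcal/mol, that range's farthest reach from its median; the two margins come from how far the corrections scatter; the error of the level itself is in neither. Worked on this step, the rule by the count of molecules keeps -9.9 kcal/mol; computed: -7.9 kcal/mol; 2.0 kcal/mol apart, inside the count's margin of 2.8 kcal/mol. Worked with the class's median, -9.9 kcal/mol plus 1.8 kcal/mol comes to -8.1 kcal/mol, 0.2 kcal/mol from the computed -7.9 kcal/mol, inside the class's margin of 0.8 kcal/mol; here the class's rule comes nearer.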